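What barrier and what transition state belong to the step `C=[C:1]=[C:7](C)[CH:8](O)[C:4](=O)O>>C=[C:1]([C:4](=O)O)/[C:7](C)=[CH:8]\O`? The forecaster could see the structures, the bonds that change, the level and the medium; it could see no number of the calculation. In the reactant, C8 carries the hydroxyl group and the carboxyl carbon C4, and it is joined to C7 of the allene. C7 carries a methyl group and a double bond to C1, and C1 has a second double bond to the terminal methylene. In the product, C4 sits on C1. C4-C8 breaks and C4-C1 forms in the same step, while C7-C8 rises to a double bond and C1-C7 drops to a single bond.

The forecaster reasoned that this shift of a carbon over three atoms has a disfavoured orbital topology, and it expected a barrier to match. The forecaster reasoned that the step would be downhill because the product gains a conjugated diene and loses the cumulated double bonds. It expected the carboxyl group to help somewhat by accepting electron density at its carbonyl. It expected the hydroxyl group on C8 to help by donation into the developing double bond to C7. The forecaster guessed its barrier by weighing these factors against one another. The forecaster pictured a tight ring of four atoms with C4 bound to both C8 and C1, and it expected both partial bonds to be long and close to equal. The forecaster reasoned that the downhill drive would pull the saddle slightly toward the reactant. That pull should leave the bond to C8 a little shorter than the bond to C1. The forecaster judged the difference small and concluded that the transition state would be central.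

Now the calculation, beginning with its convention: barriers are counted from the minimum at the reactant end of the path; unless something else is named they are given in electronic energy, in the gas phase, at ωB97M-V/def2-TZVP//B3LYP-D3(BJ)/def2-SVP. For the height of the saddle point, with the saddle point and the minima on both sides kept as optimised at B3LYP-D3(BJ)/def2-SVP, the barrier in electronic energy above the minimum at the reactant end of the path in the gas phase comes to 79.2 kcal/mol at B3LYP-D3(BJ)/def2-SVP, 80.3 kcal/mol at M06-2X/def2-TZVP and 80.9 kcal/mol at ωB97M-V/def2-TZVP. The blind forecast of 48.0 kcal/mol for the barrier in electronic energy above the minimum at the reactant end of the path at ωB97M-V/def2-TZVP//B3LYP-D3(BJ)/def2-SVP in the gas phase came out 32.9 kcal/mol too low.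

The geometry comes next, beginning with the breaking bond. The optimised structures have a C4-C8 distance of 1.53 Å at the reactant end of the path and a C4-C8 distance of 1.90 Å at the transition state. The forecast of 2.08 Å for C4-C8 came out 0.18 Å too long. On the forming side, the path passes through a C4-C1 distance of 1.91 Å and ends at a C4-C1 distance of 1.50 Å at the product end of the path. The blind forecast of 2.15 Å for C4-C1 at the transition state came out 0.24 Å too long. Side by side, C4-C1 at the transition state, 1.91 Å, and C4-C8, 1.90 Å, are about the same.

Bond orders then describe the look of the saddle point: the charges are IAO charges and the bond orders are of Wiberg's kind, in the IAO basis, at B3LYP-D3(BJ)/def2-SVP. The two bonds to C4 stand at a C4-C1 bond order of 0.44 at the transition state and a C4-C8 bond order of 0.49. Within the chain, the computed values are a C7-C8 bond order of 1.11 and a C1-C7 bond order of 1.24. C4-C1 has covered 44% of the way to its product bond order, and C4-C8 has covered 47% of the way to its product bond order. The two forming and breaking bonds have made 45% of their change in bond order on average, with a synchronicity of 0.97 at the transition state. The path has a single stage, and along the path C4-C8 and C4-C1 change together. The blind forecast that the transition state would be central holds: this is a central transition state.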